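For the step `Cl/[CH:6]=[CH:1]/[CH:5]=[CH2:3].O=C1CCC[C:2](Cl)=[CH:4]1>>O=C1CCC[C@@:2]2(Cl)[CH2:3][CH:5]=[CH:1][C@@H:6](Cl)[C@@H:4]12`, which bonds have to be made and which are lost, between which atoms, and what does the calculation say of its energy?

Two bonds have to be made, C3-C2 and C6-C4, and each joins one molecule to the other.

As drawn, from left to right, this step is a Diels-Alder reaction.

On the left stands the diene `[CH2:3]=[CH:5]/[CH:1]=[CH:6]/Cl`, a chlorobutadiene: an open chain of four carbons in the order C3, C5, C1, C6, with double bonds at C3-C5 and C1-C6. C3 is a methylene end, and the other end, C6, carries a chlorine and one hydrogen. Its partner `O=C1[CH:4]=[C:2](Cl)CCC1` is a chlorocyclohexenone, a six-membered ring ketone whose carbon-carbon double bond is C2-C4. C2 carries a chlorine, and C4, with one hydrogen, is bonded to the carbonyl carbon.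

On the right stands one molecule, `O=C1CCC[C@@:2]2(Cl)[CH2:3][CH:5]=[CH:1][C@@H:6](Cl)[C@@H:4]12`. The two new bonds close a second six-membered ring of C2, C3, C5, C1, C6 and C4, which shares C2-C4 with the ketone ring. No bond between two atoms is lost altogether: C3-C5, C1-C6 and C2-C4 each drop to a single bond, and C5-C1 rises to a double bond. C2, C4 and C6 are stereocentres in the product, each with its configuration drawn.

Everything here is at B3LYP-D3(BJ)/def2-SVP in the gas phase, the geometries and harmonic frequencies too; the class is one in which two molecules become one; both reaction energies are taken between the separate, relaxed molecules of the two sides, the reactant side's energy being taken off the product side's. The correction of this step is +4.9 kcal/mol: its reaction energy is -39.9 kcal/mol in electronic energy and -35.0 kcal/mol with zero-point energy. Every vibration keeps some energy even at absolute zero, its zero-point energy; where two molecules join, part of their translation and rotation turns into new vibrations, which add to the product side's zero-point energy. Over all 22,029 computed steps in which two molecules become one, whatever their class, none larger than 28 non-hydrogen atoms, the median of the corrections is +4.5 kcal/mol and four in five fall between +3.4 kcal/mol and +5.6 kcal/mol; a step of an unknown class can go by this: add 4.5 kcal/mol to its electronic reaction energy, give or take 1.1 kcal/mol. That margin comes from the classes counted, most of them cycloadditions, and holds less often outside them. Narrowed to this class (4,083 counted steps) the median correction is +5.1 kcal/mol and four in five fall between +3.6 kcal/mol and +5.6 kcal/mol; this step lies inside that range. The reaction energy with zero-point energy of a further step of this class is estimated by its electronic reaction energy plus 5.1 kcal/mol, the margin being 1.5 kcal/mol (how far that range reaches from its median); the two margins come from how far the corrections scatter; the error of the level itself is in neither. For this step the count of molecules alone leads to -35.4 kcal/mol, the calculation to -35.0 kcal/mol: a gap of 0.4 kcal/mol, inside the count's margin of 1.1 kcal/mol. The class's rule on this step: -39.9 kcal/mol plus 5.1 kcal/mol gives -34.8 kcal/mol, 0.2 kcal/mol from the computed -35.0 kcal/mol, inside the class's margin of 1.5 kcal/mol; of the two the class's rule lands nearer.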